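`C/[N:7]=[CH:4]/[CH:2]=[C:6](/C)[O:3][C:8](C)=O`

Same in both reactions: an acetyl group moves from O3 to N7, along the chain N7, C4, C2, C6, O3, with a methyl group on N7 and another on C6 throughout. The hydrogen member, with its atoms labelled: `C/[N:7]=[CH:4]/[CH:2]=[C:6](/C)[O:3][C:8](C)=O>>C[N:7](/[CH:4]=[CH:2]\[C:6](C)=[O:3])[C:8](C)=O`. N7-C8 forms and O3-C8 breaks in the same step. Along the chain, C4-C2 rises to a double bond and C6-O3 rises to a double bond. N7-C4 drops to a single bond and C2-C6 drops to a single bond.

The one change: the hydrogen on C4 of `C/[N:7]=[CH:4]/[CH:2]=[C:6](/C)[O:3][C:8](C)=O` becomes a 3-furyl group in `C/[N:7]=[C:4](/[CH:2]=[C:6](/C)[O:3][C:8](C)=O)c1ccoc1`. C4 is bonded directly to N7, the atom that takes up the acetyl group, so the new group sits next to an atom gaining a bond. From O3 it is three bonds away, further off.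

Open questions. What does the 3-furyl group do to the barrier, and in which direction? What happens at the transition state, at the bond beside the change and at the one at the other end of the chain? Where does each reaction end?

Energies now, on this footing: barriers are counted from the reactant at its lowest located minimum; unless something else is named they are given in electronic energy, in the gas phase, at ωB97M-V/def2-TZVP//B3LYP-D3(BJ)/def2-SVP. Computed, `C/N=C/C=C(/C)OC(C)=O` shows a 10.7 kcal/mol barrier in electronic energy above the reactant at its lowest located minimum at ωB97M-V/def2-TZVP//B3LYP-D3(BJ)/def2-SVP in the gas phase for the hydrogen member. Its partner `C/N=C(/C=C(/C)OC(C)=O)c1ccoc1` shows a 9.7 kcal/mol barrier in electronic energy above the reactant at its lowest located minimum at ωB97M-V/def2-TZVP//B3LYP-D3(BJ)/def2-SVP in the gas phase for the 3-furyl member. Side by side, the barrier in electronic energy above the reactant at its lowest located minimum at ωB97M-V/def2-TZVP//B3LYP-D3(BJ)/def2-SVP in the gas phase of the 3-furyl member lies 1.1 kcal/mol below that of the hydrogen member.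

On to the transition state, with a note on terms: the bond orders are of Wiberg's kind, in the IAO basis, at B3LYP-D3(BJ)/def2-SVP. Start with N7-C8, the new bond beside the changed group: how long is it in each member, and how far has it come? Those questions again for O3-C8, at the other end of the chain. And how evenly do the two bonds change? Comparing the optimised structures, the two members are about the same in the N7-C8 distance, the O3-C8 distance, the mean share of their change in bond order that the two forming and breaking bonds have made and the synchronicity, all at the transition state. On position along the path, the transition state is early in both members.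

Now the end of the step, with the acetyl group on N7 and a double bond at C6-O3 in both products. Here the reaction energy in electronic energy between the separate, relaxed molecules of the two sides at ωB97M-V/def2-TZVP//B3LYP-D3(BJ)/def2-SVP in the gas phase for the 3-furyl member, -10.4 kcal/mol, is lower than that for the hydrogen member, -7.1 kcal/mol.

One more look at the two barriers: the barrier in electronic energy above the reactant at its lowest located minimum at B3LYP-D3(BJ)/def2-SVP in the gas phase for the hydrogen member, 8.2 kcal/mol, and that for the 3-furyl member, 7.4 kcal/mol, are about the same.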